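`C#[C:1][CH:9](C)[C:5](N)=[O:3]`

Bonds to keep straight: C1-O3 forms and C9-C1 breaks. That is the whole skeleton change in `C#[C:1][CH:9](C)[C:5](N)=[O:3]>>C#[C:1][O:3]/[C:5](N)=[CH:9]\C`. The ethynyl carbon C1 leaves the carbon C9 and ends up on the carbonyl oxygen O3. In the drawn structures C9-C5 rises to a double bond and C5-O3 drops to a single bond. The reactant `C#[C:1][CH:9](C)[C:5](N)=[O:3]` is an amide with the alkyne and a methyl group both on C9; the product `C#[C:1][O:3]/[C:5](N)=[CH:9]\C` carries the alkynyl group on oxygen, with the amino group still on C5.

At the saddle point the reacting atoms C1, C9, C5 and O3 form a ring of four atoms. C1 has to pass from one end of the C9, C5, O3 chain to the other within that ring.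

Convention for these notes: the level is B3LYP-D3(BJ)/def2-SVP in the gas phase and the energies are given in electronic energy, unless something else is named; a barrier is counted from the minimum at the reactant end of the path. The other levels are single points on the stationary points optimised there.

Questions to myself. How high is the climb for this shift? What does each of the other levels give for it? And what separates the two end minima in energy?

Barriers: with the saddle point and the minima on both sides kept as optimised at B3LYP-D3(BJ)/def2-SVP, the barrier in electronic energy above the minimum at the reactant end of the path in the gas phase comes to 91.1 kcal/mol at B3LYP-D3(BJ)/def2-SVP, 90.5 kcal/mol at B3LYP/def2-SVP and 94.3 kcal/mol at M06-2X/def2-TZVP.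

Reaction energies next, in the same order of levels. At the geometry's own level the computation yields a reaction energy in electronic energy between the minima at the two ends of the path at B3LYP-D3(BJ)/def2-SVP in the gas phase that comes to 44.8 kcal/mol. The single points then return a reaction energy in electronic energy between the minima at the two ends of the path at B3LYP/def2-SVP//B3LYP-D3(BJ)/def2-SVP in the gas phase that comes to 44.2 kcal/mol. The third entry is a reaction energy in electronic energy between the minima at the two ends of the path at M06-2X/def2-TZVP//B3LYP-D3(BJ)/def2-SVP in the gas phase that comes to 43.5 kcal/mol.

Now the shifts of the barrier against the geometry's own level. For the first single-point level, in electronic energy in the gas phase, the change from B3LYP-D3(BJ)/def2-SVP to B3LYP/def2-SVP//B3LYP-D3(BJ)/def2-SVP moves the barrier, counted from the minimum at the reactant end of the path, by 0.6 kcal/mol, which counts as about the same. For the second, in electronic energy in the gas phase, the change from B3LYP-D3(BJ)/def2-SVP to M06-2X/def2-TZVP//B3LYP-D3(BJ)/def2-SVP raises the barrier, counted from the minimum at the reactant end of the path, by 3.1 kcal/mol.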